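Look first at what the forecaster could see, and at what it could not. It had the structures, the bonds that change, the level and the medium, and that was all: no energy, no length and no bond order from the calculation. You get the same view now: `CC(C)(C)O/[C:8](=[C:2](\C)[CH3:5])[CH:9]=[O:7]>>CC(C)(C)O/[C:8]([C:2](C)=[CH2:5])=[CH:9]/[OH:7]`. The step drawn here, read from left to right, is a [1,5] sigmatropic shift of hydrogen from a methyl group, cis to the carbonyl group, to the oxygen of an enone or enal, giving a dienol.

What can you read off the drawing? Take it slowly, atom by atom, as you would at the board. On the left, C2 carries two methyl groups, and C5 is the carbon of one of them. C2 is doubly bonded to C8. C8 bears the tert-butoxy group and also C9, the aldehyde carbon, whose oxygen is O7. On the right, H5 has left C5 and is bonded to O7. So H5-C5 breaks and H5-O7 forms. C5-C2 rises to a double bond, and C2-C8 drops to a single bond. C8-C9 rises to a double bond, and C9-O7 drops to a single bond.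

What would someone with only this drawing make of it? The forecaster reasoned that the barrier would be set by a hydrogen passing between two atoms at a bent geometry. It argued that a carbon-hydrogen bond of a methyl group would have to be cleaved, and it mistook that group, which is allylic, for an unactivated one. It expected the lost rotational freedom of the methyl group to add to the cost. It thought the tert-butoxy group on C8 should help slightly by pushing electron density along the chain and making O7 a better acceptor, but it mistook the direction of that push, which by resonance goes to C2 and not to O7. The forecaster reasoned that the product would still be a dienol and not a carbonyl compound, so the step should run uphill. Where would that leave the transition state? The forecaster concluded that a cyclic hydrogen transfer of this kind should look balanced, with a central transition state. From all of this the forecaster guessed one figure for the barrier and one length each for H5-C5 and H5-O7.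

Keep that in your head while we go through the calculation, one question at a time, and take the geometry first. The saddle point has a single imaginary frequency of 1738i cm-1. The path runs in one stage.

How far has H5 moved off C5? You begin with H5-C5 measuring 1.10 Å at the reactant end of the path and reach H5-C5 measuring 1.41 Å at the transition state. The forecast of 1.40 Å for H5-C5 is 0.01 Å shorter than the calculated value and counts as a hit.

And how close has it come to O7? On the oxygen side you find H5-O7 measuring 0.97 Å at the product end of the path, and you compare that with H5-O7 measuring 1.23 Å at the transition state. The forecast of 1.26 Å for H5-O7 is 0.03 Å longer than the calculated value and counts as a hit.

Lengths are one measure, and there is another. A word on the scale: charges are IAO charges and bond orders are Wiberg bond orders in the IAO basis, at B3LYP-D3(BJ)/def2-SVP. How far have the bonds come? Around H5 you see an H5-O7 bond order of 0.44 at the transition state and an H5-C5 bond order of 0.42. Along the chain of carbons the values are a C5-C2 bond order of 1.37, a C8-C9 bond order of 1.37 and a C2-C8 bond order of 1.31. The carbon-oxygen link has a C9-O7 bond order of 1.41. H5-O7 stands at 53% of its change in bond order, and H5-C5 stands at 57% of its change in bond order. The two forming and breaking bonds have made 55% of their change in bond order on average, with a synchronicity of 0.96 at the transition state. H5-C5 and H5-O7 are about equally far along at the transition state. The blind forecast that the transition state would be central holds: this is a central transition state.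

And the motion at the saddle point? Of the stretching of the two forming and breaking bonds in the imaginary mode, H5-O7 makes up 53%, and of the stretching of the two forming and breaking bonds in the imaginary mode, H5-C5 makes up 47%.

What about the charges on the three atoms involved? Start with the hydrogen: you go from H5 with a charge of 0.16 e at the reactant end of the path to H5 with a charge of 0.27 e at the transition state. The carbon it leaves runs from C5 with a charge of -0.39 e at the reactant end of the path to C5 with a charge of -0.46 e at the transition state. The oxygen it heads for runs from O7 with a charge of -0.40 e at the reactant end of the path to O7 with a charge of -0.42 e at the transition state.

That leaves the energies. What follows is free energy (low modes after Grimme, 1 atm) at ωB97M-V/def2-TZVP on geometries from B3LYP-D3(BJ)/def2-SVP in the gas phase, with each barrier counted from the minimum at the reactant end of the path, wherever nothing else is named. The step as drawn carries an 11.9 kcal/mol reaction energy in free energy (low modes after Grimme, 1 atm) between the minima at the two ends of the path at ωB97M-V/def2-TZVP//B3LYP-D3(BJ)/def2-SVP in the gas phase.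

How much does a continuum medium move the barrier? At B3LYP-D3(BJ)/def2-SVP, in electronic energy, the SMD (solvation model based on density) continuum model of toluene in place of the gas phase moves the barrier, counted from the reactant at its lowest located minimum, by 0.6 kcal/mol: the two values count as about the same. At B3LYP-D3(BJ)/def2-SVP, in electronic energy, the SMD (solvation model based on density) continuum model of acetonitrile in place of the gas phase moves the barrier, counted from the reactant at its lowest located minimum, by 0.9 kcal/mol: the two values count as about the same.

And how high is the barrier itself? Level after level on the same structures (the saddle point and the minima on both sides, from B3LYP-D3(BJ)/def2-SVP), the barrier in free energy (low modes after Grimme, 1 atm) above the minimum at the reactant end of the path in the gas phase reads 25.4 kcal/mol at B3LYP-D3(BJ)/def2-SVP, 29.0 kcal/mol at B3LYP-D3(BJ)/6-31G(d), 28.4 kcal/mol at M06-2X/6-311+G(d,p), 23.6 kcal/mol at PBE0-D3(BJ)/def2-SVP and 28.2 kcal/mol at ωB97M-V/def2-TZVP. The blind forecast of 37.0 kcal/mol for the barrier in free energy (low modes after Grimme, 1 atm) above the minimum at the reactant end of the path at ωB97M-V/def2-TZVP//B3LYP-D3(BJ)/def2-SVP in the gas phase lies 8.8 kcal/mol over the calculated value.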